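`O=C[C:5](=[CH2:6])[CH2:8][S:1][C:7]#[N:2]>>O=C[C:5]([CH2:6][N:2]=[C:7]=[S:1])=[CH2:8]`

`COC(OC)[C:5](=[CH2:6])[CH2:8][S:1][C:7]#[N:2]>>COC(OC)[C:5]([CH2:6][N:2]=[C:7]=[S:1])=[CH2:8]`

One class holds both reactions shown: taken from left to right as drawn, either one is a [3,3]-sigmatropic rearrangement of an allylic cyanate or thiocyanate to an isocyanate or isothiocyanate.

One group separates the two structures: the formyl member carries a formyl group on C5, and the dimethoxymethyl member carries, on that same atom, a dimethoxymethyl group, a carbon bearing two methoxy groups. On the left-hand side of each reaction stands an allylic thiocyanate: C5 has a double bond to the terminal methylene C6 and a single bond to the methylene C8; C8 holds S1, and S1 holds the cyano carbon C7, triple-bonded to N2. On the right-hand side stands an allylic isothiocyanate: N2 is on C6, C7 stands between N2 and S1 with a double bond to each, and C8 is the terminal methylene, double-bonded to C5. For both members, N2-C6 is the new bond and S1-C8 is lost. The changed group stands on C5 on both sides. C5 is itself an atom whose bonds change, and it is next to C6 and C8, the carbons of the new bond and the lost one.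

A reaction energy is, for both members, the difference between the reactant and the product, each at its lowest located minimum, left-hand side subtracted from right-hand side; what is compared throughout is the electronic reaction energy at B3LYP-D3(BJ)/def2-SVP; structures are not part of the comparison: reactants and products are the gas-phase ones in both media; two reaction energies within 1.0 kcal/mol of each other are too close to call; otherwise the more negative one is named as the lower.

The formyl member has a reaction energy of -10.1 kcal/mol in the gas phase, the dimethoxymethyl member one of -11.8 kcal/mol: the dimethoxymethyl member is lower in reaction energy by 1.7 kcal/mol.

For the reaction energy in a conductor-like polarizable continuum model of acetonitrile the calculation returns -8.8 kcal/mol for the formyl member and -8.8 kcal/mol for the dimethoxymethyl member; the two are the same to the tenth: too close to call.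

The difference, the dimethoxymethyl member's reaction energy less the formyl member's, is itself a reaction energy: that of a formal exchange, the dimethoxymethyl member's reaction run forwards and the formyl member's run backwards.

Between the gas phase and the conductor-like model of acetonitrile the shifts in reaction energy are +1.3 kcal/mol for the formyl member, +3.0 kcal/mol for the dimethoxymethyl member; with its sign, the difference is -1.7 kcal/mol before and 0.0 kcal/mol after the change, 1.7 kcal/mol apart.

In this class, where 205 pairs of 147 reactions are counted, 0.5 kcal/mol is the median size of a difference's change, 2.8 kcal/mol that of a reaction energy's shift; in eight pairs out of ten the change is 1.0 kcal/mol or less; a lower member is named in the gas phase in 151 pairs; in the conductor-like model of acetonitrile that member stays lower in 136, gives way in none, and the call is too close in 15; this pair is part of that count.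

If a further pair from the class is to be judged, the difference in the gas phase serves as the estimate in the conductor-like model of acetonitrile, to within 1.0 kcal/mol eight times out of ten; of the 151 ranked pairs the ranking survives in 136; for a single reaction energy the median shift is 2.8 kcal/mol, two times the difference's 0.5 kcal/mol or more; what is measured is the change of medium, not the error of the continuum model.

Held against that rule, this pair's difference changes by 1.7 kcal/mol, outside the rule's 1.0 kcal/mol; the dimethoxymethyl member lies lower in the gas phase, while in the conductor-like model of acetonitrile no lower member can be named.

How often such an estimate holds was counted on some computed cases of the class; for further cases it may hold less often.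

B3LYP-D3(BJ)/def2-SVP puts the gas-phase reaction energies too low: on the same geometries ωB97M-V/def2-TZVP gives -1.9 kcal/mol for the formyl member and -3.6 kcal/mol for the dimethoxymethyl member.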